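What does "the barrier" mean for the step `C[C:6]#[N+:5][CH2-:7].CCO[CH:1]=[C:9](C)C>>CCO[C@H:1]1[CH2:7][N:5]=[C:6](C)[C:9]1(C)C`, and which numbers can it take?

Two bonds have to be made, C6-C9 and C7-C1, and no bond has to break outright. C9-C1 drops to a single bond, and N5-C6 drops from a triple to a double bond. The chain of `C[C:6]#[N+:5][CH2-:7]` runs from C6 through N5 to C7, with the formal positive charge on N5 and the formal negative charge on C7, and C6 carries a methyl group. In `CCO[CH:1]=[C:9](C)C` the ethoxy group stands on C1 and two methyl groups stand on C9. C7 joins C1 and C6 joins C9, so a ring closes through N5. The product `CCO[C@H]1CN=C(C)C1(C)C` holds a five-membered ring. As drawn, from left to right, this step is a 1,3-dipolar cycloaddition of a nitrile ylide to an alkene.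

How high is the saddle point of this step? From which starting point is that height counted? What do other levels of theory make of the same structures, and what does a continuum of solvent do to the number?

Here the level is ωB97M-V/def2-TZVP//B3LYP-D3(BJ)/def2-SVP in the gas phase, energies are told in electronic energy and a barrier is measured from the separated molecules, save where something else is named. For the saddle point the calculation finds a barrier of 11.9 kcal/mol at ωB97M-V/def2-TZVP//B3LYP-D3(BJ)/def2-SVP in the gas phase, in electronic energy, above the separated molecules.

The two molecules also form a complex, a minimum of its own at the reactant end of the path. The same saddle point carries a barrier of 16.3 kcal/mol at ωB97M-V/def2-TZVP//B3LYP-D3(BJ)/def2-SVP in the gas phase, in electronic energy, above the complex of the two partners. How far apart do the two zeros lie at the level of the geometries? Counted from the complex of the two partners the barrier in electronic energy at B3LYP-D3(BJ)/def2-SVP in the gas phase is 6.1 kcal/mol higher than counted from the separated molecules. The depth of the complex is no sharp number here: in a double-zeta basis close partners borrow each other's basis functions, and that lowers both the complex and the transition state by a few kcal/mol against the separated molecules.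

Next comes the level of theory: the structures stay, and the method changes. One set of structures, the saddle point and the minima on both sides as optimised at B3LYP-D3(BJ)/def2-SVP, gives a barrier in electronic energy above the separated molecules in the gas phase of 8.8 kcal/mol at B3LYP-D3(BJ)/def2-SVP, 10.9 kcal/mol at B3LYP-D3(BJ)/def2-TZVP, 10.4 kcal/mol at M06-2X/6-311+G(d,p), 13.2 kcal/mol at ωB97X-D/def2-TZVP and 11.9 kcal/mol at ωB97M-V/def2-TZVP. The first change keeps the functional and replaces the basis set: with B3LYP-D3(BJ)/def2-SVP as the reference, B3LYP-D3(BJ)/def2-TZVP//B3LYP-D3(BJ)/def2-SVP gives a barrier, counted from the separated molecules, that is 2.1 kcal/mol higher, in electronic energy in the gas phase. Two other functionals come next: with B3LYP-D3(BJ)/def2-SVP as the reference, M06-2X/6-311+G(d,p)//B3LYP-D3(BJ)/def2-SVP gives a barrier, counted from the separated molecules, that is 1.6 kcal/mol higher, in electronic energy in the gas phase, and with B3LYP-D3(BJ)/def2-SVP as the reference, ωB97X-D/def2-TZVP//B3LYP-D3(BJ)/def2-SVP gives a barrier, counted from the separated molecules, that is 4.4 kcal/mol higher, in electronic energy in the gas phase.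

Last comes the medium, with two solvents and two continuum models for each. The first solvent enters by both models: going from the gas phase to a conductor-like polarizable continuum model of acetonitrile at B3LYP-D3(BJ)/def2-SVP, in electronic energy, raises the barrier, counted from the separated molecules, by 2.0 kcal/mol, and going from the gas phase to the SMD (solvation model based on density) continuum model of acetonitrile at B3LYP-D3(BJ)/def2-SVP, in electronic energy, raises the barrier, counted from the separated molecules, by 2.5 kcal/mol. The second solvent enters the same way: going from the gas phase to a conductor-like polarizable continuum model of toluene at B3LYP-D3(BJ)/def2-SVP, in electronic energy, raises the barrier, counted from the separated molecules, by 1.1 kcal/mol, and going from the gas phase to the SMD (solvation model based on density) continuum model of toluene at B3LYP-D3(BJ)/def2-SVP, in electronic energy, raises the barrier, counted from the separated molecules, by 1.9 kcal/mol.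

Where does the step lead? The path has a reaction energy of -60.0 kcal/mol at B3LYP-D3(BJ)/def2-SVP in the gas phase, in electronic energy, between the minima at the two ends of the path. The step has a reaction energy of -70.0 kcal/mol at ωB97M-V/def2-TZVP//B3LYP-D3(BJ)/def2-SVP in the gas phase, in electronic energy, between the minima at the two ends of the path.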